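`CS(=O)(=O)[C:4]([CH:8]=[CH2:9])=[CH2:5].O=[N+]([O-])[CH:7]=[CH2:6]>>CS(=O)(=O)[C:4]1=[CH:8][CH2:9][C@H:7]([N+](=O)[O-])[CH2:6][CH2:5]1`

`C1CC1[C:4]([CH:8]=[CH2:9])=[CH2:5].O=[N+]([O-])[CH:7]=[CH2:6]>>O=[N+]([O-])[C@H:7]1[CH2:9][CH:8]=[C:4](C2CC2)[CH2:5][CH2:6]1`

Each of the two reactions drawn here, read from left to right, is a Diels-Alder reaction.

What stays the same in both reactions is the dienophile and the carbon skeleton of the diene. The dienophile is nitroethene, with its nitro group on C7 and a bare methylene end at C6. The diene is a butadiene chain running C5, C4, C8, C9, and in each member it carries one group on C4. Two new bonds form, C9-C7 and C5-C6, and they close a ring of six carbons. Inside that ring, C4-C5, C9-C8 and C7-C6 each drop to a single bond, while C8-C4 rises to a double bond. No atom leaves either molecule, and no bond breaks outright.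

The one thing changed is the group on C4. In the methylsulfonyl member it is a sulfur joined to C4, bearing two oxygens and a methyl. In the cyclopropyl member it is a three-membered carbon ring joined to C4 through one of its carbons. C4 is an inner carbon of the diene: it takes up neither new bond, and it stands next to C5, which does. Each product is a cyclohexene with the varied group on C4 and the nitro group on C7, across the ring.

At 1.0 kcal/mol or less a gap counts as too close to call; the geometries come from the gas phase for both media; either member's barrier starts from the separated molecules; electronic energy and the level B3LYP-D3(BJ)/def2-SVP hold for every barrier here.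

In the gas phase the barrier is 6.5 kcal/mol for the methylsulfonyl member and 4.7 kcal/mol for the cyclopropyl member, a gap of 1.8 kcal/mol with the cyclopropyl member as the lower.

For the methylsulfonyl member the barrier in a conductor-like polarizable continuum model of toluene is 6.5 kcal/mol, for the cyclopropyl member it is 4.4 kcal/mol; the cyclopropyl member's is the lower by 2.1 kcal/mol.

Going from the gas phase to the conductor-like model of toluene, the barrier of the methylsulfonyl member moves by 0.0 kcal/mol, that of the cyclopropyl member by -0.3 kcal/mol; the gap, the cyclopropyl member's barrier less the methylsulfonyl member's, goes from -1.8 kcal/mol to -2.1 kcal/mol: a move of 0.3 kcal/mol.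

Taking the counted pairs of the class together, 3,493 pairs of 3,736 reactions, the same change of medium moves a barrier by 0.4 kcal/mol in the median and a pair's gap by 0.2 kcal/mol, sizes without sign; eight of ten gaps move by 0.5 kcal/mol or less; of the 2,041 pairs whose gap is called in the gas phase, the order is kept in the conductor-like model of toluene by 1,891, turned round by none and too close to call for 150; this pair is one of those counted.

If a further pair of this class is in question, the gap in the gas phase carries over to the conductor-like model of toluene as it is, within 0.5 kcal/mol in eight cases of ten; the barriers themselves move at least twice as far: 0.4 kcal/mol in the median against 0.2 kcal/mol; these numbers are on the change of medium alone, not on how true the continuum model is.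

This pair's own move of the gap, 0.3 kcal/mol, lies within the 0.5 kcal/mol of eight in ten; the pair's order holds: the cyclopropyl member has the lower barrier in the gas phase and in the conductor-like model of toluene.

How often such an estimate holds was counted on some computed cases of the class; for further cases it may hold less often.

The gas-phase barriers are better taken from ωB97M-V/def2-TZVP, which on the same geometries gives 13.7 kcal/mol for the methylsulfonyl member and 12.9 kcal/mol for the cyclopropyl member. By those values the two barriers are too close to rank.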